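In `N#Cc1ccc([C@H:9]2[CH:2]=[C:7](C(F)(F)F)[O:5]2)cc1>>N#Cc1ccc(/[CH:9]=[CH:2]/[C:7](C(F)(F)F)=[O:5])cc1`, C9 carries a hydrogen atom and a phenyl ring with a cyano group at its para position, while C7 carries the trifluoromethyl group. C2 carries one hydrogen atom and is bonded to both C7 and C9. O5 is bonded to C7 and C9. The ring of the reactant has four members, one of them oxygen. Read across the arrow, O5-C9 breaks, O5-C7 rises to a double bond, C2-C9 rises to a double bond, and C7-C2 drops to a single bond. The phenyl ring and the trifluoromethyl group keep their places in the open-chain product. The step drawn here, read from left to right, is a four-electron ring opening of a 2H-oxete.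

How high is the barrier of this step? Is that height one number or several? How far does it move when the energy is evaluated differently on the same structures, and how far when a solvent continuum is included? Where does the step lead?

What follows is electronic energy at ωB97M-V/def2-TZVP on geometries from B3LYP-D3(BJ)/def2-SVP in the gas phase wherever nothing else is named, with each barrier counted from the reactant at its lowest located minimum. The ring opening has a barrier of 21.2 kcal/mol in electronic energy above the reactant at its lowest located minimum at ωB97M-V/def2-TZVP//B3LYP-D3(BJ)/def2-SVP in the gas phase.

The same saddle point carries other numbers. Set side by side, the barrier in electronic energy above the reactant at its lowest located minimum in the gas phase, always with the saddle point and the minima on both sides as optimised at B3LYP-D3(BJ)/def2-SVP, comes to 16.9 kcal/mol at B3LYP-D3(BJ)/def2-SVP, 20.4 kcal/mol at ωB97X-D/6-311+G(d,p), 22.8 kcal/mol at ωB97X-D/def2-SVP, 20.9 kcal/mol at ωB97X-D/def2-TZVP and 21.2 kcal/mol at ωB97M-V/def2-TZVP.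

Each of these values can also be read against the value from the method that produced the structures. Going from B3LYP-D3(BJ)/def2-SVP to ωB97X-D/6-311+G(d,p)//B3LYP-D3(BJ)/def2-SVP, in electronic energy in the gas phase, raises the barrier, counted from the reactant at its lowest located minimum, by 3.5 kcal/mol. Likewise, going from B3LYP-D3(BJ)/def2-SVP to ωB97X-D/def2-SVP//B3LYP-D3(BJ)/def2-SVP, in electronic energy in the gas phase, raises the barrier, counted from the reactant at its lowest located minimum, by 5.9 kcal/mol. In the same comparison, going from B3LYP-D3(BJ)/def2-SVP to ωB97X-D/def2-TZVP//B3LYP-D3(BJ)/def2-SVP, in electronic energy in the gas phase, raises the barrier, counted from the reactant at its lowest located minimum, by 4.0 kcal/mol.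

The surrounding medium is the last thing varied, with two continuum models for each of two solvents. Going from the gas phase to a conductor-like polarizable continuum model of acetonitrile at B3LYP-D3(BJ)/def2-SVP, in electronic energy, lowers the barrier, counted from the reactant at its lowest located minimum, by 1.7 kcal/mol. With the second model, going from the gas phase to the SMD (solvation model based on density) continuum model of acetonitrile at B3LYP-D3(BJ)/def2-SVP, in electronic energy, lowers the barrier, counted from the reactant at its lowest located minimum, by 1.7 kcal/mol. Going from the gas phase to a conductor-like polarizable continuum model of toluene at B3LYP-D3(BJ)/def2-SVP, in electronic energy, moves the barrier, counted from the reactant at its lowest located minimum, by 0.9 kcal/mol, which counts as about the same. With the second model, going from the gas phase to the SMD (solvation model based on density) continuum model of toluene at B3LYP-D3(BJ)/def2-SVP, in electronic energy, moves the barrier, counted from the reactant at its lowest located minimum, by 0.9 kcal/mol, which counts as about the same.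

What remains is the far end of the path, the open-chain `N#Cc1ccc(/C=C/C(=O)C(F)(F)F)cc1`. The ring opening shows a -32.5 kcal/mol reaction energy in electronic energy between the minima at the two ends of the path at B3LYP-D3(BJ)/def2-SVP in the gas phase. The ring opening has a -26.8 kcal/mol reaction energy in electronic energy between the minima at the two ends of the path at ωB97M-V/def2-TZVP//B3LYP-D3(BJ)/def2-SVP in the gas phase.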